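Two bonds have to be made in `FC(F)/[C:6](=[CH:3]\COC[CH:4]=[CH2:5])[CH:8]=[CH2:7]>>FC(F)[C:6]1=[CH:8][CH2:7][CH2:5][C@@H:4]2COC[C@H:3]21`: C3-C4 forms, and C7-C5 forms. No pair of atoms comes apart entirely; the bonds that give way are double bonds. C3-C6 drops to a single bond, C8-C7 drops to a single bond, and C4-C5 drops to a single bond, while C6-C8 rises to a double bond. The reactant thus carries three carbon-carbon double bonds and the product one. C5 and C7 are methylene ends, the difluoromethyl group stands on C6, and a chain of a methylene, an oxygen and a methylene links C3 to C4. The product holds a ring of six carbons fused to a ring of five atoms, one of them oxygen. As drawn, from left to right, this step is an intramolecular Diels-Alder reaction. At the saddle point the ring fusion is trans.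

How high is that saddle point? From which minimum is its height counted, and how far does the number move with the level of theory? An energy needs its convention first: what follows is electronic energy at ωB97M-V/def2-TZVP on geometries from B3LYP-D3(BJ)/def2-SVP in the gas phase, with each barrier counted from the reactant at its lowest located minimum, wherever nothing else is named. On that footing, the calculation gives a barrier of 23.2 kcal/mol in electronic energy above the reactant at its lowest located minimum at ωB97M-V/def2-TZVP//B3LYP-D3(BJ)/def2-SVP in the gas phase. That count starts from one particular minimum of the reactant. The path itself begins at a minimum of its own, the one at its reactant end. Counted from there, the same saddle point has a barrier of 19.2 kcal/mol in electronic energy above the minimum at the reactant end of the path at ωB97M-V/def2-TZVP//B3LYP-D3(BJ)/def2-SVP in the gas phase.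

With the count back at the first zero, the geometries now stay untouched and only the level of the energy changes. Side by side, the barrier in electronic energy above the reactant at its lowest located minimum in the gas phase, always with the saddle point and the minima on both sides as optimised at B3LYP-D3(BJ)/def2-SVP, comes to 19.6 kcal/mol at B3LYP-D3(BJ)/def2-SVP, 23.8 kcal/mol at B3LYP/6-31G(d), 20.7 kcal/mol at B3LYP-D3(BJ)/def2-TZVP, 21.7 kcal/mol at M06-2X/6-31G(d) and 23.2 kcal/mol at ωB97M-V/def2-TZVP. Each of these levels can also be set against the level on which the geometries were optimised. Taking them in turn, in electronic energy in the gas phase, the change from B3LYP-D3(BJ)/def2-SVP to B3LYP/6-31G(d)//B3LYP-D3(BJ)/def2-SVP raises the barrier, counted from the reactant at its lowest located minimum, by 4.2 kcal/mol. Next, in electronic energy in the gas phase, the change from B3LYP-D3(BJ)/def2-SVP to B3LYP-D3(BJ)/def2-TZVP//B3LYP-D3(BJ)/def2-SVP raises the barrier, counted from the reactant at its lowest located minimum, by 1.1 kcal/mol. Last, in electronic energy in the gas phase, the change from B3LYP-D3(BJ)/def2-SVP to M06-2X/6-31G(d)//B3LYP-D3(BJ)/def2-SVP raises the barrier, counted from the reactant at its lowest located minimum, by 2.1 kcal/mol.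

Where does the step lead? The step has a reaction energy that comes to -42.5 kcal/mol in electronic energy between the minima at the two ends of the path at B3LYP-D3(BJ)/def2-SVP in the gas phase. The step has a reaction energy that comes to -46.1 kcal/mol in electronic energy between the minima at the two ends of the path at ωB97M-V/def2-TZVP//B3LYP-D3(BJ)/def2-SVP in the gas phase.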